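Of the bonds to be made and broken in `C[C@@:6]1(Cl)[CH:4]=[CH:5][C:1]1=O>>C/[C:6](Cl)=[CH:4]/[CH:5]=[C:1]=O`, C1-C6 is the one that breaks. No pair of atoms that stands apart in the reactant is joined in the product. Between atoms that stay joined, the drawing also redraws bonds: C1-C5 rises to a double bond, C4-C6 rises to a double bond, and C5-C4 drops to a single bond. As drawn, from left to right, this step is an electrocyclic ring opening of a cyclobutenone to a vinylketene.

The reactant is a four-membered ring that holds a carbonyl group. C1 is the carbonyl carbon, bonded to C5 and C6. C5 and C4 share the double bond of the ring. C6 bears a methyl group and a chlorine atom, and it is bonded to C4 and C1. In the product the same four carbons lie in an open chain: C6, still bearing the methyl group and the chlorine atom, is doubly bonded to C4; C4 is singly bonded to C5; C5 is doubly bonded to C1; and C1 is doubly bonded to the oxygen.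

What the drawings leave open is how the path runs between these two structures, and for that the discussion turns to the calculation. Here energies are given in electronic energy at B3LYP-D3(BJ)/def2-SVP in the gas phase and a barrier is counted from the minimum at the reactant end of the path, unless something else is named. In what follows, by bond order is meant the Wiberg bond order in the IAO basis.

The bond to question is C1-C6. At what point of the stretch in which the bonds change is C1-C6 midway through its change? C1-C6 is half changed at 56% of the stretch of the path in which the bonds change. Where on that stretch does the transition state lie? The transition state comes at 62% of that stretch. Judged by how far the bond changes have come, the transition state is late. Along the path the bonds change in one stage.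

How long is C1-C6 at the top of the path, and what bond order does it keep there? 62% of the way along the stretch of the path in which the bonds change, the electronic energy at B3LYP-D3(BJ)/def2-SVP in the gas phase lies 32.1 kcal/mol above the minimum at the reactant end of the path; C1-C6 measures 2.14 Å (bond order 0.39). How high is the step? The climb comes to a barrier of 32.1 kcal/mol above the minimum at the reactant end of the path, in electronic energy at B3LYP-D3(BJ)/def2-SVP in the gas phase. Beside it stands a barrier of 35.4 kcal/mol above the minimum at the reactant end of the path, in electronic energy at ωB97M-V/def2-TZVP//B3LYP-D3(BJ)/def2-SVP in the gas phase.

Beyond the transition state, C1 and C6 are again the atoms to look at. 99% of the way along the stretch of the path in which the bonds change, the electronic energy at B3LYP-D3(BJ)/def2-SVP in the gas phase lies 19.1 kcal/mol above the minimum at the reactant end of the path; C1-C6 measures 2.47 Å (bond order 0.11). The path goes on beyond the point at 99% of that stretch: the energy there is still 28.0 kcal/mol above the minimum at the product end of the path. The step has a -8.9 kcal/mol reaction energy between the minima at the two ends of the path, in electronic energy at B3LYP-D3(BJ)/def2-SVP in the gas phase.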